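In `C/[N:1]=[CH:9]/[CH-:6][N+:5]#[C:8]c1cccnc1>>C[n:1]1[cH:9][cH:6][n:5][c:8]1-c1cccnc1` the bond to be made is C8-N1, and no bond between two atoms breaks outright.

As drawn, from left to right, this step is a ring closure of a C-imidoyl nitrile ylide to an imidazole.

The molecule on the left is an open chain that runs N1, C9, C6, N5, C8. It is neutral overall and holds two formal charges: C6, a carbon with one hydrogen, carries the negative charge, and N5 carries the positive one. At one end of the chain, N1 bears a methyl group and is double-bonded to C9. At the other end, C8 is triple-bonded to N5 and bears a pyridine ring, attached through a ring carbon that is separated from the ring nitrogen by one carbon.

The molecule on the right is an imidazole, a five-membered ring with nitrogen at N1 and N5 and no formal charge on any atom. The new bond C8-N1 joins the two ends of the chain and is a single bond. With the ring written in localised bonds, C9-N1 drops to a single bond and C6-C9 rises to a double bond, while C8-N5, triple on the left, is a double bond on the right.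

For both reaction energies the reactant side's energy is taken off the product side's: a difference between the reactant and the product, each at its lowest located minimum; throughout this class one molecule becomes another; everything here is at B3LYP-D3(BJ)/def2-SVP in the gas phase, the geometries and harmonic frequencies too. This step's reaction energy: -59.5 kcal/mol in electronic energy, -56.2 kcal/mol with zero-point energy; the correction is +3.3 kcal/mol. With the count of molecules unchanged no vibration is won from free motion or lost to it; each vibration holds zero-point energy even at absolute zero, and the correction comes from how stiff the vibrations are on either side. For the 17,607 computed steps of whatever class in which one molecule becomes another, the largest with 26 non-hydrogen atoms, the corrections centre on a median of 0.0 kcal/mol, with four in five between -0.9 kcal/mol and +1.9 kcal/mol; for any such step of a class not counted here the rule by the count of molecules lets the electronic reaction energy stand as the estimate; margin 1.9 kcal/mol. Among 77 counted steps of this class the median correction is +3.0 kcal/mol; +2.7 kcal/mol to +3.3 kcal/mol holds four in five; the step told here stands at the upper end of that range. To estimate the reaction energy with zero-point energy of a further step of this class, add 3.0 kcal/mol to its electronic reaction energy and allow a margin of 0.3 kcal/mol, and at least four in five of the counted corrections lie that near the median; the margins told here describe the correction's spread, not the reaction energy's accuracy. Worked on this step, the rule by the count of molecules keeps -59.5 kcal/mol; the calculation has -56.2 kcal/mol; the two lie 3.3 kcal/mol apart, outside the count's margin of 1.9 kcal/mol. Worked with the class's median, -59.5 kcal/mol plus 3.0 kcal/mol comes to -56.5 kcal/mol, which lies 0.3 kcal/mol from the computed -56.2 kcal/mol, inside the class's margin of 0.3 kcal/mol; on this step the class's rule is the closer of the two.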